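The question is which bonds change in this step and where its barrier stands within its class. In `[N-:3]=[N+:5]=[O:6].Fc1cc(F)cc(C[C:8]#[CH:1])c1>>Fc1cc(F)cc(C[c:8]2[o:6][n:5][n:3][cH:1]2)c1`, one hydrogen sits on C1 and a methylene group on C8, while N3 and O6 are the two ends of a chain that carries no substituent. The step drawn here, read from left to right, is a 1,3-dipolar cycloaddition of nitrous oxide to an alkyne. Nitrous oxide, `[N-:3]=[N+:5]=[O:6]`, is that chain of three atoms, N3, N5 and O6, drawn with a negative charge on N3 and a positive charge on N5. The alkyne `[CH:1]#[C:8]Cc1cc(F)cc(F)c1` has C1 as its terminal carbon and C8 as its internal one, and its methylene group links C8 to a benzene ring with two fluorine atoms, each meta to that methylene. Two bonds form: O6-C8 joins the oxygen end to the substituted alkyne carbon, and N3-C1 joins the nitrogen end to the terminal carbon. These two bonds close the five-membered ring of `Fc1cc(F)cc(C[c:8]2[cH:1][n:3][n:5][o:6]2)c1`. C8-C1, a triple bond in the alkyne, stands in that ring with O6-N5 and N5-N3, the two bonds of the former chain. A solvent model enters by single points alone, on the geometries optimised in the gas phase; barriers are told in electronic energy, at B3LYP-D3(BJ)/def2-SVP; each barrier stands above the separated molecules. For this step the calculation gives a barrier of 22.7 kcal/mol in the gas phase and of 23.9 kcal/mol in a conductor-like polarizable continuum model of acetonitrile, a shift of +1.2 kcal/mol with the change of medium. Looking at all 99 counted steps of this class, the median shift of the barrier is +1.7 kcal/mol; eight of ten lie between +1.3 kcal/mol and +2.3 kcal/mol; this step is one of the counted; it lies below that span. For a further step that belongs to this class, to get the barrier in the conductor-like model of acetonitrile, add 1.7 kcal/mol to the one in the gas phase; the margin that goes with the estimate is 0.6 kcal/mol, the farthest that the span runs from its median; no error of a continuum model is in that margin, only the spread of the shift. Worked through for this step, 22.7 kcal/mol plus 1.7 kcal/mol equals 24.4 kcal/mol; computed in the conductor-like model of acetonitrile, the barrier is 23.9 kcal/mol; the gap, 0.5 kcal/mol, lies inside the margin; the barrier in the gas phase, left as it is, lies 1.2 kcal/mol from the value computed in the conductor-like model of acetonitrile; a step past the span's end nearer the median may still be inside the margin, which goes by the longer side.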